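Notes to self on `CO/[CH:8]=[CH:3]\[CH2:1][O:2][CH:5]=[CH2:4]>>CO[C@@H:8]([CH2:4][CH:5]=[O:2])[CH:3]=[CH2:1]`. Start with what the drawing shows. The reactant `[CH2:4]=[CH:5][O:2][CH2:1]/[CH:3]=[CH:8]\OC` has an oxygen, O2, joined on one side to the methylene carbon C1 and on the other to the vinyl carbon C5. C8 carries a methoxy group and is doubly bonded to C3, with the methoxy group cis to C1 across that double bond. C4 is the unsubstituted vinyl end. Going to `[CH2:1]=[CH:3][C@H:8]([CH2:4][CH:5]=[O:2])OC`, C4-C8 forms and O2-C1 breaks. C5-O2 rises to a double bond, giving an aldehyde, and C1-C3 rises to a double bond. C4-C5 drops to a single bond, and C3-C8 drops to a single bond. The reacting atoms form a ring of six atoms at the transition state, a chair.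

The forecaster reasoned that the methoxy oxygen on C8 would feed electron density toward the new bond and ease the climb. It reasoned that a cis group would have to sit pseudoaxial in the chair and that the reactant's conjugation would be given up at C8. These effects were expected to cancel roughly, which should leave the barrier near that of the unsubstituted parent or slightly under it. For the reaction energy, the forecaster thought the trade of a carbon-carbon double bond for a carbonyl would be strongly favourable. It expected the loss of the methoxy conjugation to take something off that driving force.

Convention for what comes next: unless something else is named, an energy here is an electronic energy at ωB97M-V/def2-TZVP on geometries from B3LYP-D3(BJ)/def2-SVP in the gas phase, and a barrier is counted from the reactant at its lowest located minimum. The calculation finds a barrier of 31.9 kcal/mol in electronic energy above the reactant at its lowest located minimum at ωB97M-V/def2-TZVP//B3LYP-D3(BJ)/def2-SVP in the gas phase. The blind forecast of 26.0 kcal/mol for the barrier in electronic energy above the reactant at its lowest located minimum at ωB97M-V/def2-TZVP//B3LYP-D3(BJ)/def2-SVP in the gas phase was 5.9 kcal/mol too low. For the energy change across the step, the blind forecast of -15.0 kcal/mol for the reaction energy in electronic energy between the separate, relaxed molecules of the two sides at ωB97M-V/def2-TZVP//B3LYP-D3(BJ)/def2-SVP in the gas phase was 0.3 kcal/mol too low, which counts as a hit.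

Now the starting point of the count. Taken from the other zero, the same saddle point has a barrier of 30.7 kcal/mol in electronic energy above the minimum at the reactant end of the path at ωB97M-V/def2-TZVP//B3LYP-D3(BJ)/def2-SVP in the gas phase.

Then the level of theory: with the saddle point and the minima on both sides kept as optimised at B3LYP-D3(BJ)/def2-SVP, the barrier in electronic energy above the reactant at its lowest located minimum in the gas phase comes to 26.1 kcal/mol at B3LYP-D3(BJ)/def2-SVP, 33.1 kcal/mol at M06-2X/def2-TZVP, 29.5 kcal/mol at PBE0-D3(BJ)/def2-SVP and 31.9 kcal/mol at ωB97M-V/def2-TZVP. As shifts against the geometry's own level, set against B3LYP-D3(BJ)/def2-SVP, PBE0-D3(BJ)/def2-SVP//B3LYP-D3(BJ)/def2-SVP raises the barrier, counted from the reactant at its lowest located minimum, by 3.4 kcal/mol, both in electronic energy in the gas phase. Likewise, set against B3LYP-D3(BJ)/def2-SVP, M06-2X/def2-TZVP//B3LYP-D3(BJ)/def2-SVP raises the barrier, counted from the reactant at its lowest located minimum, by 7.0 kcal/mol, both in electronic energy in the gas phase.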